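`FC(F)(F)[C:7]([CH:3]=[C:8]=[O:6])=[O:2].FC(F)(F)[C:1]#[CH:5]>>FC(F)(F)[c:7]1[cH:3][c:8](=[O:6])[cH:5][c:1](C(F)(F)F)[o:2]1`

`Cl[C:7]([CH:3]=[C:8]=[O:6])=[O:2].FC(F)(F)[C:1]#[CH:5]>>FC(F)(F)[c:1]1[o:2][c:7](Cl)[cH:3][c:8](=[O:6])[cH:5]1`

Each of the two reactions drawn here, read from left to right, is a [4+2] cycloaddition of an alpha-oxoketene with an alkyne to a 4H-pyran-4-one.

Both reactions share one alkyne, `[CH:5]#[C:1]C(F)(F)F`, whose carbon C5 bears a hydrogen and whose carbon C1 bears a trifluoromethyl group. They also share the core of the ketene partner: C8 is the central ketene carbon, double-bonded to O6 and to C3, while C3 bears a hydrogen and is joined to C7, the carbon of a carbonyl group with the oxygen O2. The trifluoromethyl member starts from `[O:6]=[C:8]=[CH:3][C:7](=[O:2])C(F)(F)F`, the chloro member from `[O:6]=[C:8]=[CH:3][C:7](=[O:2])Cl`. In each, two bonds form: O2-C1 joins the carbonyl oxygen to the substituted alkyne carbon, and C8-C5 joins the central ketene carbon to the alkyne carbon that bears the hydrogen. No bond is drawn as breaking. C1-C5 drops to a double bond, O2-C7 and C3-C8 each drop to a single bond, and C7-C3 rises to a double bond. The one group that is changed stands on C7: a trifluoromethyl group in the trifluoromethyl member, a chlorine atom in the chloro member. C7 is an end of neither new bond; it is directly bonded to O2, which is an end of O2-C1. Each product holds a six-membered ring of five carbons and one oxygen. The ring runs O2, C1, C5, C8, C3, C7, and O6 remains on C8 as a carbonyl oxygen. The product of the trifluoromethyl member, `[O:6]=[c:8]1[cH:3][c:7](C(F)(F)F)[o:2][c:1](C(F)(F)F)[cH:5]1`, bears trifluoromethyl groups on C1 and C7; that of the chloro member, `[O:6]=[c:8]1[cH:3][c:7](Cl)[o:2][c:1](C(F)(F)F)[cH:5]1`, bears a trifluoromethyl group on C1 and chlorine on C7.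

The zero of both barriers is the separated molecules; the geometries come from B3LYP-D3(BJ)/def2-SVP for both kinds of energy, the harmonic frequencies from the same level; which barrier is the lower is said only for gaps over 1.0 kcal/mol; the barriers are told at B3LYP-D3(BJ)/def2-SVP, in the gas phase, all of them; 298.15 K and 1 atm, ideal gas, are the conditions of the free energies; two freely moving molecules have become one body at the saddle point, which trades translation and rotation for vibration, and the free energy counts this trade where the electronic energy does not.

In electronic energy the calculation gives 14.8 kcal/mol for the trifluoromethyl member and 18.9 kcal/mol for the chloro member; the gap is 4.1 kcal/mol, and the lower barrier is the trifluoromethyl member's.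

In free energy the barrier is 27.8 kcal/mol for the trifluoromethyl member and 31.6 kcal/mol for the chloro member: the trifluoromethyl member has the lower one, by 3.8 kcal/mol.

From electronic energy to free energy the trifluoromethyl member's barrier moves by +13.0 kcal/mol and the chloro member's by +12.7 kcal/mol; the gap between the two, counted as the chloro member's barrier less the trifluoromethyl member's, changes from +4.1 kcal/mol to +3.8 kcal/mol, by 0.3 kcal/mol.

With 299 pairs of 216 reactions of this class counted, the same change of the kind of energy moves a barrier by 12.7 kcal/mol in the median and a pair's gap by 0.5 kcal/mol, sizes without sign; eight of ten gaps move by 0.8 kcal/mol or less; where the gap is called in electronic energy, in 196 pairs, the order holds in free energy in 170, turns in none and is too close to call in 26; this pair is one of those counted.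

Turning to a further pair of the class, the gap in free energy is estimated as the gap in electronic energy, plus or minus 0.8 kcal/mol in eight cases of ten; a barrier by itself moves by 12.7 kcal/mol in the median, at least twice as far as a gap (0.5 kcal/mol); these numbers leave aside how near the harmonic treatment comes to the truth.

Here the gap moves by 0.3 kcal/mol and so lies within the 0.8 kcal/mol that eight of ten keep; the order of the two holds, with the trifluoromethyl member the lower in electronic energy as in free energy.

How often such an estimate holds was counted on some computed cases of the class; for further cases it may hold less often.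

With the geometries unchanged, a better level, ωB97M-V/def2-TZVP, gives electronic barriers of 22.8 kcal/mol for the trifluoromethyl member and 26.4 kcal/mol for the chloro member.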